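The question is which bonds each of the four cycloaddition paths of `ClC1=CC=CC1` with `C=CC(=O)OC` makes, and how high their barriers come out.

In `Cl[C:1]1=[CH:2][CH:4]=[CH:3]C1` the chlorine atom sits on C1, one end of the diene, and the other end, C3, bears a hydrogen atom. Between them lie C2 and C4, and a methylene group joins C1 to C3 to close the five-membered ring. In `COC(=O)[CH:8]=[CH2:6]` the ester group sits on C8, and C6 is the methylene end.

Two bonds form in every path, and the paths differ in which two. In the meta paths C1-C6 and C3-C8 form; in the ortho paths C1-C8 and C3-C6 form. Whichever pair forms, C6-C8 drops to a single bond, C1-C2 and C4-C3 drop to single bonds, and C2-C4 rises to a double bond. Written out for the endo meta path, the change is `Cl[C:1]1=[CH:2][CH:4]=[CH:3]C1.COC(=O)[CH:8]=[CH2:6]>>COC(=O)[C@H:8]1[C@@H:3]2C[C@@:1](Cl)([CH:2]=[CH:4]2)[CH2:6]1`. Each regiochemistry comes in an endo and an exo form, which gives four products: the endo meta path ends in `COC(=O)[C@@H]1C[C@]2(Cl)C=C[C@H]1C2`, the exo meta path in `COC(=O)[C@H]1C[C@]2(Cl)C=C[C@H]1C2`, the endo ortho path in `COC(=O)[C@@H]1C[C@@H]2C=C[C@@]1(Cl)C2` and the exo ortho path in `COC(=O)[C@@H]1C[C@H]2C=C[C@]1(Cl)C2`. At the transition state of all four paths the reacting atoms form a ring of six atoms, with the ester carbonyl group s-cis to the reacting C6-C8 double bond in every case.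

From the structures one would expect the chlorine lone pair to donate weakly into the diene. That donation should enlarge the electron density at C3 and make C3 the better nucleophilic end. The forecaster reasoned that the ester would leave the unsubstituted C6 as the electron-poor carbon. Matching these sites would put C3 onto C6, the ortho arrangement. The forecaster thought that the penalty of joining two substituted carbons in C1-C8 would stay smaller than this electronic gain. It expected the ortho paths below the meta paths for each orientation of the ester. The forecaster reasoned that overlap of the carbonyl with the developing electron density of the diene would put each endo path below the exo path of the same regiochemistry. It judged that this endo effect would be slightly larger than the regiochemical one, and it expected that both endo paths would come ahead of both exo paths.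

What follows is electronic energy at ωB97M-V/def2-TZVP on geometries from B3LYP-D3(BJ)/def2-SVP in the gas phase wherever nothing else is named, with each barrier counted from the separated molecules. The blind forecast that the barriers would rise in the order the endo ortho path, the endo meta path, the exo ortho path and the exo meta path stays open: the calculation does not settle it: in rising order of the barrier in electronic energy above the separated molecules at ωB97M-V/def2-TZVP//B3LYP-D3(BJ)/def2-SVP in the gas phase: the endo ortho path, 12.4 kcal/mol, and the endo meta path, 12.7 kcal/mol, and the exo ortho path, 12.9 kcal/mol, and the exo meta path, 13.2 kcal/mol, about the same.

By bond order is meant the Wiberg bond order in the IAO basis, by charge the IAO charge, at B3LYP-D3(BJ)/def2-SVP. The next question is how far each new bond has come at its transition state. For the ortho pair of bonds, C3-C6 has made 47% of its change in bond order at the transition state of the endo ortho path, while C1-C8 has made 28% of its change in bond order. At the transition state of the endo ortho path, C3-C6 is further along than C1-C8. With the other orientation, C3-C6 has made 47% of its change in bond order at the transition state of the exo ortho path, and C1-C8 has made 28% of its change in bond order. C3-C6 is further along than C1-C8 at the transition state of the exo ortho path.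

The meta paths make the other pair of bonds. Here C1-C6 has made 44% of its change in bond order at the transition state of the endo meta path, and C3-C8 has made 31% of its change in bond order. Then C1-C6 has made 43% of its change in bond order at the transition state of the exo meta path, and C3-C8 has made 32% of its change in bond order. The transition state is early in all four paths.

C6 and C8 carry charge as well: the calculation has C6 with a charge of -0.25 e at the transition state of the endo ortho path and C8 with a charge of -0.22 e. The meta counterpart shows C6 with a charge of -0.25 e at the transition state of the endo meta path and C8 with a charge of -0.21 e.

Set side by side, the barrier in electronic energy above the separated molecules at ωB97M-V/def2-TZVP//B3LYP-D3(BJ)/def2-SVP in the gas phase of the endo meta path and that of the endo ortho path lie 0.3 kcal/mol apart, which counts as about the same. The endo ortho path and the endo meta path lie too close to name a winner. Across the two orientations of the ortho paths, the barrier in electronic energy above the separated molecules at ωB97M-V/def2-TZVP//B3LYP-D3(BJ)/def2-SVP in the gas phase of the exo ortho path and that of the endo ortho path lie 0.5 kcal/mol apart, which counts as about the same. The four barriers show a range of 0.8 kcal/mol between the lowest and the highest value of the barrier in electronic energy above the separated molecules at ωB97M-V/def2-TZVP//B3LYP-D3(BJ)/def2-SVP in the gas phase in the series.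

Once the products are reached, the endo ortho path shows a reaction energy of -31.0 kcal/mol in electronic energy between the separate, relaxed molecules of the two sides at ωB97M-V/def2-TZVP//B3LYP-D3(BJ)/def2-SVP in the gas phase on the endo ortho path. The exo ortho path shows a reaction energy of -31.9 kcal/mol in electronic energy between the separate, relaxed molecules of the two sides at ωB97M-V/def2-TZVP//B3LYP-D3(BJ)/def2-SVP in the gas phase on the exo ortho path. For the endo meta path the calculation has a reaction energy of -32.3 kcal/mol in electronic energy between the separate, relaxed molecules of the two sides at ωB97M-V/def2-TZVP//B3LYP-D3(BJ)/def2-SVP in the gas phase on the endo meta path. The exo meta path comes to a reaction energy of -32.3 kcal/mol in electronic energy between the separate, relaxed molecules of the two sides at ωB97M-V/def2-TZVP//B3LYP-D3(BJ)/def2-SVP in the gas phase on the exo meta path.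

A second set of barriers stands beside these. The endo ortho path has a barrier of 6.3 kcal/mol in electronic energy above the separated molecules at B3LYP-D3(BJ)/def2-SVP in the gas phase on the endo ortho path. The exo ortho path has a barrier of 5.9 kcal/mol in electronic energy above the separated molecules at B3LYP-D3(BJ)/def2-SVP in the gas phase on the exo ortho path. The endo meta path shows a barrier of 7.2 kcal/mol in electronic energy above the separated molecules at B3LYP-D3(BJ)/def2-SVP in the gas phase on the endo meta path. The exo meta path shows a barrier of 7.2 kcal/mol in electronic energy above the separated molecules at B3LYP-D3(BJ)/def2-SVP in the gas phase on the exo meta path.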